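`C/[C:8](N)=[N:6]\[CH:7]=[C:4](N)N`

The bonds of this step change within a ring of four reacting atoms at the saddle point, C4, C7, N6 and C8, in the reaction `C/[C:8](N)=[N:6]\[CH:7]=[C:4](N)N>>C[C:8]1(N)[N:6]=[CH:7][C:4]1(N)N`. A carbon-carbon bond forms, a carbon-nitrogen single bond becomes a double bond, a carbon-carbon double bond becomes a single bond and a carbon-nitrogen double bond becomes a single bond: this pattern the step shares with the other members of its class, steps that start from one molecule, all from a public data set, all recomputed at one level. In the steps of one class the same bonds change and the same ones share an atom; the members have at most 10 non-hydrogen atoms. The reactant is an open-chain molecule whose backbone runs C8, N6, C7, C4, with a double bond at each end of that run and the single bond N6-C7 in the middle. C8 carries a methyl group and one amino group and is doubly bonded to N6. N6 carries no hydrogen and links C8 to C7. C7 carries one hydrogen and is doubly bonded to C4, which carries two amino groups. C4 and C8 stand at the two ends of the backbone, with N6 and C7 between them. The step is an isomerisation: no atom enters or leaves. C4-C8 forms and closes a four-membered ring, in which C8 now bears its methyl and amino groups on a saturated carbon and C4 its two amino groups on another. C4-C7 drops to a single bond, C8-N6 drops to a single bond, and C7-N6 rises to a double bond, the one double bond of the ring. One level throughout, B3LYP-D3(BJ)/def2-SVP, gas phase, geometries and harmonic frequencies included; in this class one molecule passes through the saddle point; each barrier is taken from the minimum at the reactant end of the path. To the electronic barrier is added the change in zero-point energy, the energy that a molecule's vibrations keep even at absolute zero. The electronic barrier of this step, 43.9 kcal/mol, becomes 42.6 kcal/mol with zero-point energy: the correction amounts to -1.3 kcal/mol. -0.9 kcal/mol is the median correction over 190 of the class's steps, and -1.7 kcal/mol to -0.4 kcal/mol holds four in five of them; the step told here lies inside that range. A margin of 0.8 kcal/mol around the electronic barrier less 0.9 kcal/mol took in at least four in five of these steps: keep it for a further step. 43.9 kcal/mol less 0.9 kcal/mol leaves 43.0 kcal/mol; computed: 42.6 kcal/mol; the gap, 0.4 kcal/mol, lies inside the margin.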